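`CO/[CH:9]=[CH:4]/[CH:3]=[CH2:1].O=C/[CH:7]=[CH:8]/Cl`

Two bonds must be made: C1-C7 forms and C9-C8 forms. I start there and commit to it. Nothing is marked as breaking outright. Inside the diene, C1-C3 drops to a single bond and C4-C9 drops to a single bond. Between them, C3-C4 rises to a double bond. In the other molecule, C7-C8 drops to a single bond.

Now the molecules. The diene is `CO/[CH:9]=[CH:4]/[CH:3]=[CH2:1]`, with the methoxy group on C9 and a plain methylene end at C1. Its partner is `O=C/[CH:7]=[CH:8]/Cl`, with the aldehyde group on C7 and the chlorine on C8. The methylene end meets the carbon that bears the aldehyde. The methoxy carbon meets the carbon that bears chlorine. The product is `CO[C@@H:9]1[CH:4]=[CH:3][CH2:1][C@H:7](C=O)[C@H:8]1Cl`, a cyclohexene.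

At the saddle point the reacting atoms form a ring of six atoms. The diene is s-cis there, and the approach is endo. I take that as given and move on.

What is still open? How high is the climb from the two molecules to this saddle point? And what does each other level give on these same structures? All structures were optimised at B3LYP-D3(BJ)/def2-SVP; the other levels are single points on them.

I need a convention before any energy: barriers are counted from the separated molecules; unless something else is named they are given in electronic energy, in the gas phase, at B3LYP-D3(BJ)/def2-SVP. For the geometry's own level I note a barrier of 12.4 kcal/mol in electronic energy above the separated molecules at B3LYP-D3(BJ)/def2-SVP in the gas phase.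

I go through the rest by name. The next entry on my list comes with a barrier of 23.9 kcal/mol in electronic energy above the separated molecules at B3LYP/6-31G(d)//B3LYP-D3(BJ)/def2-SVP in the gas phase. The one behind it yields a barrier of 17.3 kcal/mol in electronic energy above the separated molecules at B3LYP-D3(BJ)/def2-TZVP//B3LYP-D3(BJ)/def2-SVP in the gas phase. Three levels remain, and I take them one by one. Next I write down a barrier of 15.2 kcal/mol in electronic energy above the separated molecules at M06-2X/6-311+G(d,p)//B3LYP-D3(BJ)/def2-SVP in the gas phase. Then there is a barrier of 14.5 kcal/mol in electronic energy above the separated molecules at PBE0-D3(BJ)/def2-TZVP//B3LYP-D3(BJ)/def2-SVP in the gas phase. The final one on my list has a barrier of 16.5 kcal/mol in electronic energy above the separated molecules at ωB97X-D/def2-SVP//B3LYP-D3(BJ)/def2-SVP in the gas phase.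

What about the energy of the whole step? I note the geometry's own level and one other. The computed result is a reaction energy in electronic energy between the separate, relaxed molecules of the two sides at B3LYP-D3(BJ)/def2-SVP in the gas phase that comes to -40.2 kcal/mol. Beside it I put a reaction energy in electronic energy between the separate, relaxed molecules of the two sides at B3LYP-D3(BJ)/def2-TZVP//B3LYP-D3(BJ)/def2-SVP in the gas phase that comes to -31.3 kcal/mol.

Now the shifts against the geometry's own level, in the same order. In electronic energy in the gas phase, the change from B3LYP-D3(BJ)/def2-SVP to B3LYP/6-31G(d)//B3LYP-D3(BJ)/def2-SVP raises the barrier, counted from the separated molecules, by 11.5 kcal/mol. In electronic energy in the gas phase, the change from B3LYP-D3(BJ)/def2-SVP to B3LYP-D3(BJ)/def2-TZVP//B3LYP-D3(BJ)/def2-SVP raises the barrier, counted from the separated molecules, by 5.0 kcal/mol. In electronic energy in the gas phase, the change from B3LYP-D3(BJ)/def2-SVP to M06-2X/6-311+G(d,p)//B3LYP-D3(BJ)/def2-SVP raises the barrier, counted from the separated molecules, by 2.9 kcal/mol. In electronic energy in the gas phase, the change from B3LYP-D3(BJ)/def2-SVP to PBE0-D3(BJ)/def2-TZVP//B3LYP-D3(BJ)/def2-SVP raises the barrier, counted from the separated molecules, by 2.1 kcal/mol. In electronic energy in the gas phase, the change from B3LYP-D3(BJ)/def2-SVP to ωB97X-D/def2-SVP//B3LYP-D3(BJ)/def2-SVP raises the barrier, counted from the separated molecules, by 4.2 kcal/mol. Outside that comparison, ωB97M-V/def2-TZVP, which benchmarks usually find more accurate, gives this step a barrier of 18.8 kcal/mol and a reaction energy of -42.1 kcal/mol on the same geometries.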